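In `[H]/N=[CH:4]/[O:5]/[N:8]=[CH:1]\O>>[H]/N=[CH:4]/[N+:8]([O-:5])=[CH:1]/O` one bond has to be made and one has to be broken: C4-N8 forms, C4-O5 breaks. On the left, C4 is bonded to O5 and carries a double bond to a nitrogen bearing a hydrogen; O5 is bonded in turn to N8, and N8 is joined to C1, which holds a hydroxyl group. On the right, C4 is bonded to N8 and keeps its double bond to the outer nitrogen. O5 stays on N8, now as a terminal oxygen with a formal negative charge, and N8 has a formal positive charge. C1 keeps its hydroxyl group. So C4 passes from an oxygen to the neighbouring nitrogen.

What does this shift cost, and how far does that figure differ from one level to another? The saddle point and the minima on both sides were optimised at B3LYP-D3(BJ)/def2-SVP. Each other level named below is a single point on those geometries. For what follows, unless something else is named, an energy here is an electronic energy at B3LYP-D3(BJ)/def2-SVP in the gas phase, and a barrier is counted from the minimum at the reactant end of the path.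

The first change to look at is the removal of the dispersion term from the geometry's own level. What does that term do to the barrier? At B3LYP-D3(BJ)/def2-SVP, in electronic energy, the D3(BJ) dispersion term moves the barrier, counted from the minimum at the reactant end of the path, by 0.3 kcal/mol, which counts as about the same.

One further level remains. How far does the barrier shift on going to it? In electronic energy in the gas phase, the change from B3LYP-D3(BJ)/def2-SVP to M06-2X/def2-TZVP//B3LYP-D3(BJ)/def2-SVP raises the barrier, counted from the minimum at the reactant end of the path, by 1.3 kcal/mol.

Shifts are differences and give no height. What height does the saddle point have above the reactant end at each of the three levels? On the geometries optimised at B3LYP-D3(BJ)/def2-SVP, the saddle point's and those of the minima on both sides, the barrier in electronic energy above the minimum at the reactant end of the path in the gas phase comes to 53.8 kcal/mol at B3LYP-D3(BJ)/def2-SVP, 54.1 kcal/mol at B3LYP/def2-SVP and 55.1 kcal/mol at M06-2X/def2-TZVP.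

The two ends of the path remain. The drawn product carries formal charges on N8 and O5, and the drawn reactant carries none. What energy separates these two structures? The step has a reaction energy in electronic energy between the minima at the two ends of the path at B3LYP-D3(BJ)/def2-SVP in the gas phase that comes to 9.0 kcal/mol. Next comes a reaction energy in electronic energy between the minima at the two ends of the path at B3LYP/def2-SVP//B3LYP-D3(BJ)/def2-SVP in the gas phase that comes to 9.9 kcal/mol. The third entry is a reaction energy in electronic energy between the minima at the two ends of the path at M06-2X/def2-TZVP//B3LYP-D3(BJ)/def2-SVP in the gas phase that comes to 11.7 kcal/mol.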